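Notes to self on one step, `C/[C:5](=C(\O)[N:8](C)N)[CH2:4]C>>C/[C-:5]=C(\O)[N@@+:8](C)(N)[CH2:4]C`. What sits where, read off the drawing. C5 is an alkene carbon that carries a methyl group and the ethyl group, and C4 is the methylene carbon of that ethyl group. The other alkene carbon carries a hydroxyl group and N8. N8 carries a methyl group and an amino group. So the reacting atoms C4, C5 and N8, with the hydroxyl-bearing carbon between C5 and N8, make up a ring of four atoms at the saddle point.

Two bonds change. C4-N8 forms and C4-C5 breaks. The ethyl group sits on C5 in the reactant `C[CH2:4]/[C:5](C)=C(/O)[N:8](C)N` and on N8 in the product `C/[C-:5]=C(\O)[N@@+:8](C)(N)[CH2:4]C`. As drawn, the product has a formal negative charge on C5 and a formal positive charge on N8, which then has four substituents. The double bond is drawn in the same place on both sides.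

What would one expect from the drawings alone? The forecaster reasoned that a saturated carbon shifting inside a four-membered arrangement has no low-lying orbital to help it, so that C4 should be weakly bound to both partners at once. The forecaster argued that separating charge without any solvent should be very costly, and that the carbanion and the ammonium centre would get only slight help from their neighbours. From this it expected a product high in energy, a product-like saddle point and a correspondingly high barrier. For the geometry it expected the old bond at C4 to be strongly stretched and the new one to nitrogen to be at a closer distance. The forecaster thought the nitrogen lone pair would reach for C4 while the carbanion was slow to develop, so that the forming bond should be the further advanced of the two.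

Now the picture at the saddle point. The calculation gives lengths of 2.11 Å for C4-N8 and 2.45 Å for C4-C5 at the transition state. On the forming bond: the forecast of 2.10 Å for C4-N8 was 0.01 Å too short, which counts as a hit. On the breaking bond: the forecast of 2.25 Å for C4-C5 was 0.20 Å too short.

How far has each bond changed there? A convention is needed: by bond order is meant the Wiberg bond order in the IAO basis, by charge the IAO charge, at B3LYP-D3(BJ)/def2-SVP on the data set's geometries. The calculation gives C4-N8 with a bond order of 0.39 at the transition state and C4-C5 with a bond order of 0.40. As shares of the change: C4-N8 has made 41% of its change in bond order, and C4-C5 has made 62% of its change in bond order. On the two bonds compared: the blind forecast that C4-N8 would be further along than C4-C5 at the transition state does not hold: at the transition state, C4-N8 is less advanced than C4-C5. For the pair as a whole, on average the two forming and breaking bonds stand at 52% of their change in bond order at the transition state, and the transition state is central.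

Where does the charge sit at that point? The calculation finds a charge of -0.33 e on C5 at the transition state, a charge of -0.12 e on C4 and a charge of -0.01 e on N8.

Only now the energies. The convention for them: the level is B3LYP-D3/TZVP in the gas phase and the energies are given in electronic energy, unless something else is named; a barrier is counted from the reactant as the data set optimised it on its own. The energies are the RGD1 data set's own, at B3LYP-D3/TZVP; the set assigned the saddle point to this reaction with a trained classifier and reports no path followed from it at a DFT level; bond orders and charges are ours, at B3LYP-D3(BJ)/def2-SVP on the data set's geometries. The climb comes out as a barrier of 97.7 kcal/mol in electronic energy at B3LYP-D3/TZVP in the gas phase (above the reactant as the data set optimised it on its own). On that height: the blind forecast of 68.0 kcal/mol for the barrier in electronic energy at B3LYP-D3/TZVP in the gas phase (above the reactant as the data set optimised it on its own) was 29.7 kcal/mol too low. Setting the two sides against each other, the calculation gives a 60.2 kcal/mol reaction energy in electronic energy at B3LYP-D3/TZVP in the gas phase (between the molecules of the two sides, each as the data set optimised it on its own). For the back reaction the calculation gives a 37.5 kcal/mol reverse barrier in electronic energy at B3LYP-D3/TZVP in the gas phase (above the product as the data set optimised it on its own).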